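`N/[N:7]=[NH+:3]/[CH2-:4].C=[CH2:6]`

Student: How high is the barrier of this step, and what number does each level of theory put on it?

Tutor: Look at the ring of atoms in which the bonds change. At the saddle point the reacting atoms form a ring of five: C4, N3, N7, C6 and H6. Three of them come from `N/[N:7]=[NH+:3]/[CH2-:4]`, where C4 is the methylene end that carries the negative formal charge, N3 next to it carries the positive one, and N7 bears an amino group. The other two come from ethene, `C=[CH2:6]`: the carbon C6 and the hydrogen H6 on it. The whole step is `N/[N:7]=[NH+:3]/[CH2-:4].C=[CH2:6]>>C=[CH:6][N:7](N)[NH:3][CH3:4]`. Read the changes off the drawing. C6-H6 breaks. C4-H6 forms, so the methylene end turns into a methyl group. N7-C6 forms, so the vinyl group ends up on nitrogen. N7-N3 is drawn double in the reactant and drops to a single bond in `C=CN(N)NC`. Both formal charges are gone in the product.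

The geometries of the saddle point and of the minima on both sides were optimised at B3LYP-D3(BJ)/def2-SVP; each other level is a single point on those geometries. Before any energy, the convention: what follows is electronic energy at B3LYP-D3(BJ)/def2-SVP in the gas phase wherever nothing else is named, with each barrier counted from the separated molecules.

What does each level make of the climb? In the calculation, with the saddle point and the minima on both sides kept as optimised at B3LYP-D3(BJ)/def2-SVP, the barrier in electronic energy above the separated molecules in the gas phase comes to 31.3 kcal/mol at B3LYP-D3(BJ)/def2-SVP, 35.9 kcal/mol at B3LYP/def2-SVP, 37.3 kcal/mol at M06-2X/def2-TZVP and 37.7 kcal/mol at ωB97M-V/def2-TZVP.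

What is the share of the dispersion term? Here, at B3LYP-D3(BJ)/def2-SVP, in electronic energy, the D3(BJ) dispersion term lowers the barrier, counted from the separated molecules, by 4.6 kcal/mol.

Now the shifts against the geometry's own level, one level after the other. For the one, set against B3LYP-D3(BJ)/def2-SVP, M06-2X/def2-TZVP//B3LYP-D3(BJ)/def2-SVP raises the barrier, counted from the separated molecules, by 6.0 kcal/mol, both in electronic energy in the gas phase. For the other, set against B3LYP-D3(BJ)/def2-SVP, ωB97M-V/def2-TZVP//B3LYP-D3(BJ)/def2-SVP raises the barrier, counted from the separated molecules, by 6.5 kcal/mol, both in electronic energy in the gas phase.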